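`CC[C:6](C)=[N+:7]=[N-:1].CS[C:3]#[CH:2]`

Two bonds have to be made: C6-C3 forms and N1-C2 forms. I start there. No bond is cut outright. I write the two molecules down. One is `CC[C:6](C)=[N+:7]=[N-:1]`, with C6 bearing an ethyl and a methyl group and carrying the two nitrogens N7 and N1 in a row. The other is `CS[C:3]#[CH:2]`, an alkyne with a methylthio group on C3 and a hydrogen on C2.

I join the ends. C6 goes to C3, the carbon with sulfur. N1 goes to C2, the carbon with hydrogen. C3-C2 drops to a double bond. C6-N7 drops to a single bond. What I get is `CC[C@@:6]1(C)[N:7]=[N:1][CH:2]=[C:3]1SC`, a ring of five atoms as drawn, with C6 now holding four substituents. At the saddle point the reacting atoms C6, N7, N1, C2 and C3 also form a ring of five atoms.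

Now I need energies, and I fix the convention: barriers are counted from the separated molecules; unless something else is named they are given in electronic energy, in the gas phase, at B3LYP-D3(BJ)/def2-SVP. The saddle point and the minima on both sides were optimised at that level. Every other level is a single point on those geometries.

What is open? How high is the barrier? How does the number differ when the level is changed?

I take the shifts one level at a time. With the plain variant of the starting level, going from B3LYP-D3(BJ)/def2-SVP to B3LYP/6-31G(d)//B3LYP-D3(BJ)/def2-SVP, in electronic energy in the gas phase, raises the barrier, counted from the separated molecules, by 7.3 kcal/mol. Next level: going from B3LYP-D3(BJ)/def2-SVP to ωB97X-D/def2-SVP//B3LYP-D3(BJ)/def2-SVP, in electronic energy in the gas phase, raises the barrier, counted from the separated molecules, by 3.6 kcal/mol. With the triple-zeta basis set on that one, going from B3LYP-D3(BJ)/def2-SVP to ωB97X-D/def2-TZVP//B3LYP-D3(BJ)/def2-SVP, in electronic energy in the gas phase, raises the barrier, counted from the separated molecules, by 6.2 kcal/mol. The remaining level: going from B3LYP-D3(BJ)/def2-SVP to ωB97M-V/def2-TZVP//B3LYP-D3(BJ)/def2-SVP, in electronic energy in the gas phase, raises the barrier, counted from the separated molecules, by 3.6 kcal/mol.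

Now the barriers themselves, same order. The geometry's own level yields a barrier in electronic energy above the separated molecules at B3LYP-D3(BJ)/def2-SVP in the gas phase that comes to 5.7 kcal/mol. The next single point has a barrier in electronic energy above the separated molecules at B3LYP/6-31G(d)//B3LYP-D3(BJ)/def2-SVP in the gas phase that comes to 12.9 kcal/mol. Then comes a barrier in electronic energy above the separated molecules at ωB97X-D/def2-SVP//B3LYP-D3(BJ)/def2-SVP in the gas phase that comes to 9.3 kcal/mol. After it I note a barrier in electronic energy above the separated molecules at ωB97X-D/def2-TZVP//B3LYP-D3(BJ)/def2-SVP in the gas phase that comes to 11.9 kcal/mol. The list of barriers closes with a barrier in electronic energy above the separated molecules at ωB97M-V/def2-TZVP//B3LYP-D3(BJ)/def2-SVP in the gas phase that comes to 9.2 kcal/mol.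

What does ring closure release? I begin again at the geometry's own level and find a reaction energy of -62.3 kcal/mol in electronic energy between the separate, relaxed molecules of the two sides at B3LYP-D3(BJ)/def2-SVP in the gas phase. The second entry is a reaction energy of -56.1 kcal/mol in electronic energy between the separate, relaxed molecules of the two sides at B3LYP/6-31G(d)//B3LYP-D3(BJ)/def2-SVP in the gas phase. The third is a reaction energy of -67.2 kcal/mol in electronic energy between the separate, relaxed molecules of the two sides at ωB97X-D/def2-SVP//B3LYP-D3(BJ)/def2-SVP in the gas phase. The fourth is a reaction energy of -61.8 kcal/mol in electronic energy between the separate, relaxed molecules of the two sides at ωB97X-D/def2-TZVP//B3LYP-D3(BJ)/def2-SVP in the gas phase. The fifth is a reaction energy of -64.3 kcal/mol in electronic energy between the separate, relaxed molecules of the two sides at ωB97M-V/def2-TZVP//B3LYP-D3(BJ)/def2-SVP in the gas phase.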